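Start with the bonds that have to be made and broken, and read them off the reaction as drawn: `O=[C:2]1[CH2:1][C@@:8](c2ccccc2)(c2ccc(F)cc2)[O:3]1>>O=[C:2]=[O:3].Fc1ccc([C:8](c2ccccc2)=[CH2:1])cc1`. As drawn, from left to right, this step is a loss of carbon dioxide from a beta-lactone ([2+2] cycloreversion to an alkene). Which bonds have to break? You have two: C1-C2 breaks, and C8-O3 breaks. And what is made? C1-C8 rises to a double bond, and O3-C2 rises to a double bond. Do you see a bond between two atoms that are unbonded in the reactant? You do not, and the reactant tells you that straight away. Take `O=[C:2]1[CH2:1][C@@:8](c2ccccc2)(c2ccc(F)cc2)[O:3]1` and walk round its ring: C1, C2, O3, C8, and back to C1. How many atoms does that ring hold? Four, and each of its four ring bonds is on our list of changes.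

Now, what sits on each of those atoms? C1 is a methylene carbon, with two hydrogens and bonds to C2 and C8. C2 is the carbonyl carbon: it has a double bond to an oxygen outside the ring, and single bonds to C1 and O3. O3 is the ring oxygen, joined to C2 and C8. And C8? This carbon has no hydrogen. It carries O3, C1, a plain phenyl ring and a second phenyl ring with a fluorine para to C8. Those four groups are all different, and C8 is drawn with a defined configuration.

What is new on the right? The four-membered ring is gone, and you have two separate molecules. One is `O=[C:2]=[O:3]`, in which C2 bears two double bonds to oxygen. The other is `[CH2:1]=[C:8](c1ccccc1)c1ccc(F)cc1`, with its new double bond between C1, now a methylene end, and C8, which bears the two aromatic rings and is no longer a stereocentre.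

Counted from the reactant at its lowest located minimum; in this class one molecule passes through the saddle point; all at B3LYP-D3(BJ)/def2-SVP, geometries and harmonic frequencies too, as an ideal gas at 298.15 K and 1 atm. From electronic to Gibbs free energy a barrier adds three changes: zero-point energy, thermal enthalpy, and entropy times minus the temperature. In electronic energy 26.6 kcal/mol, in free energy 24.8 kcal/mol: this reaction's correction comes to -1.8 kcal/mol. By itself the entropy term is -0.1 kcal/mol: on one molecule's way to the saddle point, translation and nearly all rotation stay as they were. 170 reactions of the class are counted: their median correction is -2.9 kcal/mol, and four of five run from -3.4 kcal/mol to -2.3 kcal/mol; here it lies over that range. What to try on a further reaction of the class: take off 2.9 kcal/mol, allow a margin of 0.6 kcal/mol; at least four cases in five stayed inside that. Here: 26.6 kcal/mol less 2.9 kcal/mol leaves 23.7 kcal/mol, against 24.8 kcal/mol computed: 1.1 kcal/mol apart, outside the margin.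

How often such an estimate holds was counted on some computed cases of the class; for further cases it may hold less often.

B3LYP-D3(BJ)/def2-SVP puts this step's electronic barrier too low: on the same geometries ωB97M-V/def2-TZVP gives 34.0 kcal/mol.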